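`C[Si](C)(C)O[C@H:7]1[CH2:3][N:2](C)[C:6]1=O`

A trimethylsilyloxy group stands on C7, which also carries one hydrogen and is the one stereocentre of the drawn reactant. A methyl group stands on N2, a carbonyl oxygen stands on C6, and C3 is a methylene carbon with two hydrogens. The step as drawn is `C[Si](C)(C)O[C@H:7]1[CH2:3][N:2](C)[C:6]1=O>>C[N:2]=[C:6]=O.C[Si](C)(C)O[CH:7]=[CH2:3]`. As drawn, from left to right, this step is a [2+2] cycloreversion of a beta-lactam to an alkene and an isocyanate.

The reactant has a four-membered ring of one nitrogen and three carbons. Going round it, C6 is joined to N2, N2 to C3, C3 to C7, and C7 back to C6. N2 and C6 are the amide unit of the lactam. The carbon with the silyloxy substituent is therefore the neighbour of the carbonyl carbon, and the methylene carbon is the neighbour of the ring nitrogen.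

C7-C6 breaks, which parts the oxygen-bearing carbon from the carbonyl carbon. C3-N2 breaks, which parts the methylene carbon from the ring nitrogen. These two bonds share no atom, so the ring comes apart into two molecules. The other two ring bonds stay in place and change their order. C7-C3 rises to a double bond, and N2-C6 rises to a double bond.

One product holds N2 with its methyl group and C6 with its oxygen: this is methyl isocyanate, `C[N:2]=[C:6]=O`, in which C6 carries two double bonds. The other product holds C7 and C3: this is the silyl enol ether `[CH2:3]=[CH:7]O[Si](C)(C)C`. In it, C7 keeps its hydrogen and its silyloxy substituent, and C3 keeps its two hydrogens as the methylene end of the alkene. C7 is no longer a stereocentre in this product. No hydrogen moves in the step, and the oxygen-silicon link and the methyl group on N2 are the same on both sides of the arrow. One molecule goes in and two come out, and all four bonds of the ring take part.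

Energies are electronic, at B3LYP-D3(BJ)/def2-SVP in the gas phase, counted from the minimum at the reactant end of the path; how far a bond has come means the share made of its change in Wiberg bond order between the path's two ends. The step has a barrier of 57.5 kcal/mol and a reaction energy of +7.5 kcal/mol. The saddle point has C7-C6 at 1.75 Å (bond order 0.58) and C3-N2 at 2.28 Å (bond order 0.28). 53%: so far, on the mean, the two breaking bonds have come at the saddle point; over 34 steps of the class, computed alike, the median is 66%, and the middle eight tenths run from 55% to 66%: this step lies under the lower end of that span. Up to a reaction energy of +13.8 kcal/mol, their median, these steps make up the less uphill half, with saddle points at a median of 62%; the other half at 66%: in this class the two halves do not part clearly; this step is of the less uphill half. Its class beside two others computed alike, in the order of their median reaction energies; each gives that median and the median of how far the bonds have come at the saddle points: 149 steps of the kind a 1,3-dipolar cycloaddition of a nitrile imine to an alkyne: -107.9 kcal/mol, 15%; 162 steps of the kind a [3,3]-sigmatropic rearrangement of an allylic cyanate or thiocyanate to an isocyanate or isothiocyanate: -29.8 kcal/mol, 38%; this step's own class, 34 steps: +13.8 kcal/mol, 66%. In 0 of every 100 steps of this step's class the bond that stands in C7-C6's place is further along at the saddle point than the one in C3-N2's, in 94 the other way round; in 6 the two are level or no call can be made; in this step C3-N2 is the further along.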